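The forecaster could see the two drawn molecules, the list of bonds that change and the level of theory that was asked for; it could see no computed energy, length or bond order. The step is `[OH:8][CH3:3].C/[N:1]=[N:2]\O>>[O:8]=[CH2:3].C[NH:1][NH:2]O`. As to the names used below, partner A is `[CH3:3][OH:8]`, which bears C3, H3, H8 and O8, and partner B is `C/[N:1]=[N:2]\O`, which bears N1 and N2. The drawn structures fix the bookkeeping. The hydrogen H8 sits on O8 and the hydrogen H3 sits on C3, and both end up on nitrogen. C3-H3 breaks and H3-N1 forms. O8-H8 breaks and H8-N2 forms. C3-O8 rises to a double bond, and N2-N1 drops to a single bond. N1 carries the methyl group and N2 carries the hydroxyl group. The atoms H8, O8, C3, H3, N1 and N2 can be joined into a ring of six, so both hydrogens can travel within one cyclic arrangement.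

From this picture the forecaster reasoned toward a barrier. It reasoned that such a ring would avoid charged intermediates. It also reasoned that a strong bond from carbon to hydrogen and a bond from oxygen to hydrogen would have to be stretched in the same event, and the height it guessed for the barrier rested on that thought. For the geometry the forecaster expected the two transfers to run unevenly. The forecaster judged the cleavage at carbon to be the harder part and expected it to be the more advanced one. The hydroxyl hydrogen was expected to trail, so the forecaster pictured its bond to oxygen as only slightly stretched and guessed that its new bond to nitrogen would still be long. The forecaster assumed a nearly balanced energy change, and it concluded that the transition state would lie centrally on the path.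

The geometry of the calculation comes next. At the saddle point the calculation gives 1.26 Å for H3-N1 and 1.20 Å for H8-N2 and 1.38 Å for C3-H3 and 1.26 Å for O8-H8 at the transition state. For reference, the hydroxyl hydrogen starts with O8-H8 at 0.97 Å at the reactant end of the path and finishes with H8-N2 at 1.02 Å at the product end of the path. Of the two new bonds to nitrogen, H8-N2 at the transition state, 1.20 Å, is shorter than H3-N1, 1.26 Å. By these lengths, the guess that the hydroxyl hydrogen would trail does not hold. How far has each bond changed? On the measure used, bond orders are Wiberg bond orders in the IAO basis and charges are IAO charges, at B3LYP-D3(BJ)/def2-SVP. For the hydroxyl hydrogen, H8-N2 and O8-H8 are about equally far along at the transition state. For the hydrogen from carbon, C3-H3 and H3-N1 are about equally far along at the transition state. Over the whole set, on average the four forming and breaking bonds stand at 57% of their change in bond order at the transition state. As for the course of the path, along the path the bonds change in one stage.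

The question of height can now be taken up. On the convention, the level is ωB97M-V/def2-TZVP//B3LYP-D3(BJ)/def2-SVP in the gas phase and the energies are given in electronic energy, unless something else is named; a barrier is counted from the separated molecules. The calculation gives a barrier of 49.1 kcal/mol in electronic energy above the separated molecules at ωB97M-V/def2-TZVP//B3LYP-D3(BJ)/def2-SVP in the gas phase. For the whole step it gives a reaction energy of 12.0 kcal/mol in electronic energy between the separate, relaxed molecules of the two sides at ωB97M-V/def2-TZVP//B3LYP-D3(BJ)/def2-SVP in the gas phase. At this level, the step is more uphill than the nearly balanced change that the forecaster assumed. What does it cost to bend each molecule into its shape at the saddle point? The calculation finds that the electronic distortion energy of partner B at B3LYP-D3(BJ)/def2-SVP in the gas phase, 12.3 kcal/mol, is smaller than that of partner A, 62.3 kcal/mol. Against these costs stands an electronic interaction energy of -38.2 kcal/mol between the two distorted partners at the transition state at B3LYP-D3(BJ)/def2-SVP in the gas phase.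

The verdicts remain, item by item. On the height: the blind forecast of 32.0 kcal/mol for the barrier in electronic energy above the separated molecules at ωB97M-V/def2-TZVP//B3LYP-D3(BJ)/def2-SVP in the gas phase came out 17.1 kcal/mol too low. On the breaking bond of the hydroxyl hydrogen: the blind forecast of 1.12 Å for O8-H8 at the transition state came out 0.14 Å too short, which counts as a hit. On its new bond to nitrogen: the forecast of 1.40 Å for H8-N2 came out 0.20 Å too long. On the place along the path: the blind forecast that the transition state would be central holds: the transition state is central.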